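What does the transition state of `CCCc1ccc(-[c:6]2[n:7][s:8][c:9](=O)[o:3]2)cc1>>CCCc1ccc([C:6]#[N+:7][S-:8])cc1.O=[C:9]=[O:3]` look like, and how high does it stand on the path?

The forecaster pictured a ring that would expel carbon dioxide and would leave a high-energy nitrile sulfide behind. As drawn, from left to right, this step is a loss of carbon dioxide from a 1,3,4-oxathiazol-2-one to a nitrile sulfide.

The drawing fixes the atoms. The five-membered ring runs through C6, N7, S8, C9 and O3. C9 also carries an exocyclic oxygen, and C6 carries an aryl ring with a propyl chain in the para position. Two ring bonds break, C6-O3 and S8-C9. In the products, C9 and O3 belong to carbon dioxide, and C9-O3 rises to a double bond. C6, N7 and S8 stay joined as the nitrile sulfide, with C6-N7 drawn as a triple bond, a positive formal charge on N7 and a negative formal charge on S8.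

The forecaster reasoned that S8-C9 would be long and weak in the ring. It expected the soft, polarizable sulfur to tolerate partial bond order well. S8-C9 should therefore stretch further at the transition state than C6-O3, which should lag as the shorter, stronger bond. With so costly a product, the transition state should be central, midway between ring and fragments. The forecaster inferred its barrier from the sustained heating that this ring should need.

The calculation locates a saddle point with a single imaginary frequency of 404i cm-1. Its motion involves both breaking bonds: C6-O3 makes up 60% of the stretching of the two breaking bonds in the imaginary mode, and S8-C9 makes up 40% of the stretching of the two breaking bonds in the imaginary mode.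

How far has each bond stretched at that point? The carbon-oxygen bond of the ring starts from a C6-O3 distance of 1.37 Å at the reactant end of the path and reaches a C6-O3 distance of 2.05 Å at the transition state. The forecast of 1.85 Å for C6-O3 is 0.20 Å shorter than the calculated value. The sulfur-carbon bond starts from an S8-C9 distance of 1.79 Å at the reactant end of the path and reaches an S8-C9 distance of 2.19 Å at the transition state. The forecast of 2.35 Å for S8-C9 is 0.16 Å longer than the calculated value.

Distances are one measure of progress, and bond orders are another. Here bond orders are Wiberg bond orders in the IAO basis and charges are IAO charges, at B3LYP-D3(BJ)/def2-SVP. The saddle point has C6-O3 with a bond order of 0.27 at the transition state and S8-C9 with a bond order of 0.53. The same structure carries C6-N7 with a bond order of 2.22 and C9-O3 with a bond order of 1.55. Expressed as progress, C6-O3 stands at 74% of its change in bond order, and S8-C9 stands at 50% of its change in bond order. On average the two breaking bonds stand at 62% of their change in bond order. The blind forecast that the transition state would be central does not hold: the saddle point is late.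

Which of the two breaking bonds moves first, and what kind of path is this? Along the path C6-O3 changes before S8-C9, and at the transition state, S8-C9 is less advanced than C6-O3. The blind forecast that S8-C9 would stretch further while C6-O3 lagged does not hold. The path has a single stage.

The charges come next, atom by atom, from one end of the climb to its top. The path runs from 0.35 e on S8 at the reactant end of the path to 0.11 e on S8 at the transition state. The oxygen in the breaking ring bond goes from -0.30 e on O3 at the reactant end of the path to -0.44 e on O3 at the transition state. The carbon that leaves with it goes from 0.37 e on C9 at the reactant end of the path to 0.51 e on C9 at the transition state, and the carbon that stays behind goes from 0.32 e on C6 at the reactant end of the path to 0.30 e on C6 at the transition state.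

That leaves the energy of the step. Unless something else is named, an energy here is an electronic energy at ωB97M-V/def2-TZVP on geometries from B3LYP-D3(BJ)/def2-SVP in the gas phase, and a barrier is counted from the minimum at the reactant end of the path. The two ends of the path are separated by a reaction energy of 17.1 kcal/mol in electronic energy between the minima at the two ends of the path at ωB97M-V/def2-TZVP//B3LYP-D3(BJ)/def2-SVP in the gas phase.

What do the surroundings do to the climb? Going from the gas phase to the SMD (solvation model based on density) continuum model of acetonitrile at B3LYP-D3(BJ)/def2-SVP, in electronic energy, lowers the barrier, counted from the reactant at its lowest located minimum, by 1.7 kcal/mol. Going from the gas phase to a conductor-like polarizable continuum model of toluene at B3LYP-D3(BJ)/def2-SVP, in electronic energy, moves the barrier, counted from the reactant at its lowest located minimum, by 0.7 kcal/mol, which counts as about the same.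

The final question is how the height depends on the choice of method. With the saddle point and the minima on both sides kept as optimised at B3LYP-D3(BJ)/def2-SVP, the barrier in electronic energy above the minimum at the reactant end of the path in the gas phase comes to 33.5 kcal/mol at B3LYP-D3(BJ)/def2-SVP, 33.9 kcal/mol at B3LYP-D3(BJ)/6-31G(d), 40.4 kcal/mol at PBE0-D3(BJ)/def2-TZVP, 40.1 kcal/mol at ωB97X-D/def2-SVP and 41.0 kcal/mol at ωB97M-V/def2-TZVP. The blind forecast of 34.0 kcal/mol for the barrier in electronic energy above the minimum at the reactant end of the path at ωB97M-V/def2-TZVP//B3LYP-D3(BJ)/def2-SVP in the gas phase lies 7.0 kcal/mol under the calculated value.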